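`N#CC[N:3]1[CH2:8][CH2:7][C:2]1=O`

I start with what is drawn. The ring nitrogen N3 carries a cyanomethyl group. Next to it stands C2, the carbonyl carbon, with its oxygen. The other ring neighbour of C2 is C7, and the other ring neighbour of N3 is C8. Both C7 and C8 are methylene carbons, and they are bonded to each other. I count four ring atoms in the drawn molecule. With labels, the reactant is `N#CC[N:3]1[CH2:8][CH2:7][C:2]1=O`.

The step drawn here, read from left to right, is a [2+2] cycloreversion of a beta-lactam to an alkene and an isocyanate.

Now the bookkeeping. C7-C2 breaks. C8-N3 breaks. These two bonds share no atom. C7-C8 rises to a double bond. N3-C2 rises to a double bond. The ring gives two molecules, the alkene `C=C` and the isocyanate `N#CCN=C=O`.

What should happen on the way there? The forecaster reasoned that the two cleavages should be staggered. It argued that a synchronous path would handle this kind of ring splitting poorly. Which bond should go first? The forecaster reasoned that stretching C7-C2 would let the lone pair of N3 flow toward C2. That flow should build isocyanate character and spread charge over nitrogen, carbon and oxygen. Stretching C8-N3 first would leave a primary carbon with no such support. The forecaster mistakenly thought that a nitrogen bearing the cyanomethyl group would also be a poor anion, when in fact that group and the carbonyl both stabilise a negative charge on the nitrogen. On the forecaster's reasoning, C7-C2 should therefore lengthen well ahead of C8-N3. The second bond should give way only once the first had largely gone.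

The forecaster pictured a path in two stages through one saddle point. The first stage should be mostly carbon-carbon stretching, and the later stage should be the nitrogen letting go. The transition state should sit in a central position on the path. What about the cost? The forecaster judged the step to be costly. A strong carbon-carbon bond next to the carbonyl would have to break, and the forecaster thought that opening the ring would repay only part of that.

Now the calculation. I want two things from it: where the top of the climb lies, and how the two breaking bonds stand there. I will watch each of them as a length and as a bond order. I fix the terms now. What follows is electronic energy at B3LYP-D3(BJ)/def2-SVP in the gas phase wherever nothing else is named, with each barrier counted from the minimum at the reactant end of the path. By bond order is meant the Wiberg bond order in the IAO basis, by charge the IAO charge.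

I stop on the climb and look at the two ring bonds that must break. At 27% of the stretch of the path in which the bonds change the electronic energy at B3LYP-D3(BJ)/def2-SVP in the gas phase is 38.2 kcal/mol above the minimum at the reactant end of the path, with C7-C2 at 1.57 Å (bond order 0.88), C8-N3 at 1.97 Å (0.73).

Next I go on to the top of the climb. Where is it? The transition state lies at 65% of the stretch of the path in which the bonds change. And the two ring bonds there? At 65% of the stretch of the path in which the bonds change the electronic energy at B3LYP-D3(BJ)/def2-SVP in the gas phase is 57.0 kcal/mol above the minimum at the reactant end of the path, with C7-C2 at 1.91 Å (bond order 0.44), C8-N3 at 2.26 Å (0.20). At 65% of that stretch the path is not yet at its end: the energy there lies 40.1 kcal/mol above the minimum at the product end of the path. The step comes with a reaction energy in electronic energy between the minima at the two ends of the path at B3LYP-D3(BJ)/def2-SVP in the gas phase that comes to 16.9 kcal/mol.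

How high is the saddle point? The climb to it is a barrier in electronic energy above the minimum at the reactant end of the path at B3LYP-D3(BJ)/def2-SVP in the gas phase that comes to 57.0 kcal/mol. Right beside it stands a barrier in electronic energy above the minimum at the reactant end of the path at ωB97M-V/def2-TZVP//B3LYP-D3(BJ)/def2-SVP in the gas phase that comes to 58.4 kcal/mol. The blind forecast of 57.0 kcal/mol for the barrier in electronic energy above the minimum at the reactant end of the path at B3LYP-D3(BJ)/def2-SVP in the gas phase is exactly the calculated value and counts as a hit.

Where does this put the saddle point in terms of bond change? The blind forecast that the transition state would be central does not hold: judged by how far the bond changes have come, the transition state is late.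

Do the two ring bonds change together or one after the other? I look at each of them in turn. C7-C2 is half changed at 64% of the stretch of the path in which the bonds change, and C8-N3 is half changed at 48% of that stretch. At the top I set the two side by side. At the transition state, C7-C2 is less advanced than C8-N3. On the sequence of the two ring bonds, the blind forecast that C7-C2 would change before C8-N3 along the path has the numbers leaning against it: they put C8-N3 ahead, though not by enough on every measure for a firm call.

One question is left, the shape of the path. The forecast that the path would run in two stages does not hold: along the path the bonds change in one stage.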